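`C[S:9]C(F)(F)F.C1CC1[C:3](=[O:1])[O:5][OH:6]`

Which number should I call the barrier of this step?

Let us look at the drawing before any number. The sulfur S9 carries a methyl group and a trifluoromethyl group. The peroxy oxygen O5 links O6 to C3, which also bears the carbonyl oxygen O1 and a cyclopropyl ring, and H6 sits on O6. The reaction as drawn is `C[S:9]C(F)(F)F.C1CC1[C:3](=[O:1])[O:5][OH:6]>>C[S@@:9](C(F)(F)F)=[O:6].C1CC1[C:3]([OH:1])=[O:5]`. As drawn, from left to right, this step is an oxidation of a sulfide or thiophene at sulfur by a peracid. Comparing the two sides, S9-O6 forms and O6-O5 breaks. O6-H6 breaks and H6-O1 forms. On C3, C3-O1 drops to a single bond and O5-C3 rises to a double bond.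

The forecaster reasoned that the trifluoromethyl group would pull the sulfur lone pairs down in energy. It expected S9 to be a poorer nucleophile than the sulfur of a dialkyl sulfide. That should raise the barrier against the same peracid. The forecaster argued that a weak oxygen-oxygen bond would be traded for a strong sulfur-oxygen bond. That exchange should run downhill. The trifluoromethyl group should weaken the new sulfur-oxygen bond somewhat.

Now we need a convention for the count: energies are given in electronic energy at ωB97M-V/def2-TZVP//B3LYP-D3(BJ)/def2-SVP in the gas phase, unless something else is named, and a barrier is counted from the separated molecules. Under it, the calculation gives a barrier of 23.1 kcal/mol in electronic energy above the separated molecules at ωB97M-V/def2-TZVP//B3LYP-D3(BJ)/def2-SVP in the gas phase. On that climb, the blind forecast of 22.0 kcal/mol for the barrier in electronic energy above the separated molecules at ωB97M-V/def2-TZVP//B3LYP-D3(BJ)/def2-SVP in the gas phase lies 1.1 kcal/mol under the calculated value and counts as a hit.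

Keep the same saddle point and change the kind of energy. Zero-point energy comes in with a barrier of 22.5 kcal/mol in electronic energy with zero-point energy above the separated molecules at ωB97M-V/def2-TZVP//B3LYP-D3(BJ)/def2-SVP in the gas phase. The enthalpy of activation is the heat content of the saddle point minus that of the starting molecules, with zero-point and thermal motion included. The enthalpy count yields a barrier of 22.5 kcal/mol in enthalpy above the separated molecules at ωB97M-V/def2-TZVP//B3LYP-D3(BJ)/def2-SVP in the gas phase. Free energy brings a barrier of 33.5 kcal/mol in free energy (harmonic, 1 atm) above the separated molecules at ωB97M-V/def2-TZVP//B3LYP-D3(BJ)/def2-SVP in the gas phase. The treatment of low modes after Grimme brings a barrier of 35.2 kcal/mol in free energy (low modes after Grimme, 1 atm) above the separated molecules at ωB97M-V/def2-TZVP//B3LYP-D3(BJ)/def2-SVP in the gas phase. A change of standard state gives a barrier of 31.6 kcal/mol in free energy (harmonic, 1 M) above the separated molecules at ωB97M-V/def2-TZVP//B3LYP-D3(BJ)/def2-SVP in the gas phase, and the same change with the Grimme treatment gives a barrier of 33.3 kcal/mol in free energy (low modes after Grimme, 1 M) above the separated molecules at ωB97M-V/def2-TZVP//B3LYP-D3(BJ)/def2-SVP in the gas phase.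

Next, ask where the count starts. The two partners can start far apart, or from the complex they form at the reactant end of the path. Counted from that complex, the saddle point stands at a barrier of 27.9 kcal/mol in electronic energy above the complex of the two partners at ωB97M-V/def2-TZVP//B3LYP-D3(BJ)/def2-SVP in the gas phase. The same start in free energy shows a barrier of 26.9 kcal/mol in free energy (harmonic, 1 atm) above the complex of the two partners at ωB97M-V/def2-TZVP//B3LYP-D3(BJ)/def2-SVP in the gas phase. Counted from the complex of the two partners the barrier in electronic energy at B3LYP-D3(BJ)/def2-SVP in the gas phase is 8.4 kcal/mol higher than counted from the separated molecules. One caution: in a basis of this size each partner borrows the other's basis functions once the two are close, which lowers the complex and the transition state by a few kcal/mol against the separated molecules (basis-set superposition).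

Last, see where the step leads. The path has a reaction energy in electronic energy between the minima at the two ends of the path at ωB97M-V/def2-TZVP//B3LYP-D3(BJ)/def2-SVP in the gas phase that comes to -42.0 kcal/mol. The same path also has a reaction energy in electronic energy between the minima at the two ends of the path at B3LYP-D3(BJ)/def2-SVP in the gas phase that comes to -32.6 kcal/mol. The two sides have a reaction energy in electronic energy between the separate, relaxed molecules of the two sides at ωB97M-V/def2-TZVP//B3LYP-D3(BJ)/def2-SVP in the gas phase that comes to -37.4 kcal/mol. The blind forecast of -47.0 kcal/mol for the reaction energy in electronic energy between the separate, relaxed molecules of the two sides at ωB97M-V/def2-TZVP//B3LYP-D3(BJ)/def2-SVP in the gas phase lies 9.6 kcal/mol under the calculated value.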